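Which bonds have to be made and broken, named atom by atom, in `C1CC[C:4]([CH3:3])([N+:5](=[O:9])[O-:1])C1>>C1CC[C:4](=[CH2:3])C1.[N:5](=[O:9])[OH:1]`?

As drawn, from left to right, this step is a five-centre loss of nitrous acid from a nitroalkane.

H3-O1 is the new bond. H3-C3 and C4-N5 are lost, which makes one bond that forms and two that break. C3-C4 rises to a double bond.

What is each molecule on the two sides? The reactant, `CC1([N+](=O)[O-])CCCC1`, is a nitroalkane built on a five-membered carbon ring. The product side holds two molecules: `C=C1CCCC1`, an alkene with a methylene end on its ring, and `O=NO`, nitrous acid.

What sits at the reacting atoms? In the reactant, C4 is a ring carbon with no hydrogen, and C3 is a methyl carbon with H3 as one of its three hydrogens. H3, C3, C4, N5 and O1 make a chain of five atoms, and the new bond joins its two ends. N5 carries a formal positive charge and O1 a formal negative charge. In the nitrous acid neither atom carries a formal charge, and O1 bears the former H3. C3 ends as a methylene carbon with two hydrogens.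

In this class one molecule becomes two; each reaction energy is the difference between the separate, relaxed molecules of the two sides: what the product side has, less what the reactant side has; geometries, harmonic frequencies and energies are all computed at B3LYP-D3(BJ)/def2-SVP in the gas phase; free energies are for ideal gases at 298.15 K, each species at 1 atm.

A correction of -15.7 kcal/mol leads from this step's reaction energy of 29.1 kcal/mol in electronic energy to 13.4 kcal/mol in free energy.

One molecule ends as two, so vibration has turned into free motion: the entropy term alone comes to -12.4 kcal/mol; the rest of the correction, -3.3 kcal/mol, is zero-point energy and thermal enthalpy.

Leaving the class aside and counting all 8,144 computed steps in which one molecule becomes two, none larger than 24 non-hydrogen atoms, the correction has a median of -15.1 kcal/mol, and four in five lie between -17.1 kcal/mol and -13.3 kcal/mol; without a class to go by, the estimate is the electronic reaction energy less 15.1 kcal/mol, give or take 2.0 kcal/mol. The margin is too narrow for some kinds of splitting, though, which take off about 18 kcal/mol.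

Narrowed to this class (66 counted steps) the median correction is -16.3 kcal/mol and four in five fall between -17.2 kcal/mol and -15.7 kcal/mol; this step lies at the upper end of that range.

To estimate the reaction energy in free energy of a further step of this class, take 16.3 kcal/mol off its electronic reaction energy and allow 0.9 kcal/mol, as far as that range reaches from the median; neither margin says how accurate a reaction energy is at this level: each measures the spread of the correction.

The coarser rule, worked on this step, gives 14.0 kcal/mol where the calculation has 13.4 kcal/mol: 0.6 kcal/mol apart, inside the coarser rule's margin of 2.0 kcal/mol.

The class's rule, worked likewise: 29.1 kcal/mol less 16.3 kcal/mol gives 12.8 kcal/mol, 0.6 kcal/mol from the computed 13.4 kcal/mol, inside the class's margin of 0.9 kcal/mol; of the two rules neither lands nearer.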